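`C/[N:1]=[CH:4]\[C:9](O)=[C:6](\C)N`

One bond has to be made, C6-N1, and no bond is broken outright. The open chain `C/[N:1]=[CH:4]\[C:9](O)=[C:6](\C)N` carries the imine nitrogen N1 at one end and the amino-substituted carbon C6 at the other, with C4 and C9 between them. In the product `C[N:1]1[CH:4]=[C:9](O)[C@@:6]1(C)N` these two ends are joined.

What happens to the bonds in between? In the drawn reactant N1 is double-bonded to C4, C4 is single-bonded to C9, and C9 is double-bonded to C6. In the drawn product the pattern is shifted. C4-N1 drops to a single bond, C9-C4 rises to a double bond, and C9-C6 drops to a single bond. C9 keeps its hydroxyl group, C6 keeps its methyl and amino groups, and N1 keeps its methyl group. The product is a ring of four atoms as drawn, and C6 becomes a stereocentre with four different neighbours.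

Which atoms take part at the saddle point? N1, C4, C9 and C6 are the reacting atoms, and at the transition state they form a ring of four atoms.

That leaves several things open. How high is the climb? Where on the path does the top lie? How long is C6-N1 at different places on the way, and how much bonding does it already carry there?

Two conventions are needed to read the answers. On the bonding side, by bond order is meant the Wiberg bond order in the IAO basis, by charge the IAO charge. On the energy side, barriers are counted from the minimum at the reactant end of the path; unless something else is named they are given in electronic energy, in the gas phase, at B3LYP-D3(BJ)/def2-SVP.

Does the path have any resting place between chain and ring? In the calculation, the path has a single stage.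

The thing to look at in the molecule is the gap between the two chain ends, N1 and C6. Following the path from the reactant end, at 25% of the stretch of the path in which the bonds change the electronic energy at B3LYP-D3(BJ)/def2-SVP in the gas phase is 48.0 kcal/mol above the minimum at the reactant end of the path, with C6-N1 at 2.54 Å (bond order 0.22).

Where is the top of the path? The calculation finds that the transition state comes at 44% of the stretch of the path in which the bonds change. As for its character, judged by how far the bond changes have come, the transition state is central.

The next place to look lies just beyond the saddle point, again at the distance between N1 and C6 and at the bond order between them. There, at 50% of the stretch of the path in which the bonds change the electronic energy at B3LYP-D3(BJ)/def2-SVP in the gas phase is 52.1 kcal/mol above the minimum at the reactant end of the path, with C6-N1 at 2.27 Å (bond order 0.47).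

How far along is the new bond at about this place, counted against its own whole change? On that count, C6-N1 reaches half of its change at 51% of the stretch of the path in which the bonds change.

What remains is the height of the climb itself. The ring closure has a barrier of 52.7 kcal/mol in electronic energy above the minimum at the reactant end of the path at B3LYP-D3(BJ)/def2-SVP in the gas phase. A single-point energy on the same geometries comes out as a barrier of 55.9 kcal/mol in electronic energy above the minimum at the reactant end of the path at ωB97M-V/def2-TZVP//B3LYP-D3(BJ)/def2-SVP in the gas phase.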